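The propanoyl member: `CCC(=O)CC[C:5](C)([CH3:2])[Se@@:9](C)=[O:6]>>CCC(=O)CC[C:5](C)=[CH2:2].C[Se:9][OH:6]`. The trifluoromethyl member: `C[Se@:9](=[O:6])[C:5](C)(CCC(F)(F)F)[CH3:2]>>C[Se:9][OH:6].C[C:5](CCC(F)(F)F)=[CH2:2]`. As drawn, from left to right, either reaction is a selenoxide syn elimination.

One group separates the two structures: the propanoyl member carries a propanoyl group where the trifluoromethyl member carries a trifluoromethyl group. Each group is attached to the end of an unbranched chain of two methylene units, and the other end of that chain is bonded to C5. The group stands on neither a reacting atom nor a neighbour of one; two methylene carbons lie between it and C5. The rest of the drawing is common to both molecules. Each is a selenoxide in which Se9 bears a methyl group, the oxygen O6 and the tertiary carbon C5. C5 in turn bears the chain, a methyl group and the methyl carbon C2, one of whose hydrogens is H2. In both members H2-O6 forms, H2-C2 and C5-Se9 break, C2-C5 rises to a double bond, and Se9-O6 drops to a single bond. Each reaction gives an alkene and a selenium compound. The alkene has its double bond between the methylene end C2 and C5, which keeps the methyl group and the chain with its group. The selenium product is the same for both members: Se9 bears the methyl group and O6, and O6 bears the former H2.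

No structure is optimised anew for either level: the geometries are those of B3LYP-D3(BJ)/def2-SVP; no lower barrier is named where the two lie within 1.0 kcal/mol; a barrier means, for both members, the height above the reactant at its lowest located minimum; the kind of energy and the medium stay the same throughout: electronic energy, in the gas phase. At B3LYP-D3(BJ)/def2-SVP one finds a barrier of 18.9 kcal/mol for the propanoyl member and of 18.1 kcal/mol for the trifluoromethyl member; at 0.8 kcal/mol apart the two are too close to call. At ωB97M-V/def2-TZVP, the propanoyl member has a barrier of 27.7 kcal/mol and the trifluoromethyl member one of 25.7 kcal/mol: the trifluoromethyl member has the lower barrier, by 2.0 kcal/mol. Between B3LYP-D3(BJ)/def2-SVP and ωB97M-V/def2-TZVP the two barriers move by +8.8 kcal/mol (the propanoyl member) and +7.6 kcal/mol (the trifluoromethyl member): the gap (the trifluoromethyl member's barrier less the propanoyl member's) goes from -0.8 kcal/mol to -2.0 kcal/mol and so moves by 1.2 kcal/mol. For the 76 pairs counted in this class, which 74 reactions make up, barriers move by 7.8 kcal/mol in the median, gaps by 0.9 kcal/mol, each taken without its sign; in eight of ten pairs the gap moves by 1.8 kcal/mol at most; the order that is called at B3LYP-D3(BJ)/def2-SVP, in 50 pairs, stands at ωB97M-V/def2-TZVP in 39, is turned round in none and is too close to call in 11; the class's count takes in this pair too. If a further pair of this class is in question, take the gap at B3LYP-D3(BJ)/def2-SVP as the estimate of the gap at ωB97M-V/def2-TZVP, usually to within 1.8 kcal/mol; a single barrier is another matter: its median move, 7.8 kcal/mol, is at least twice the gap's, 0.9 kcal/mol; these numbers are on the change of level alone, not on how true either level is. Here the gap moves by 1.2 kcal/mol, which is within the allowance of 1.8 kcal/mol; at B3LYP-D3(BJ)/def2-SVP the two are too close to call; at ωB97M-V/def2-TZVP the trifluoromethyl member has the lower barrier.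

How often such an estimate holds was counted on some computed cases of the class; for further cases it may hold less often.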